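`N#Cc1ccc([C@H:7]([CH:9]=[CH2:3])[O:5][C:1](C(Cl)(Cl)Cl)=[NH:8])cc1`

N8-C3 has to be made and O5-C7 has to be broken in this reaction: `N#Cc1ccc([C@H:7]([CH:9]=[CH2:3])[O:5][C:1](C(Cl)(Cl)Cl)=[NH:8])cc1>>N#Cc1ccc(/[CH:7]=[CH:9]\[CH2:3][NH:8][C:1](C(Cl)(Cl)Cl)=[O:5])cc1`. As drawn, from left to right, this step is a [3,3]-sigmatropic rearrangement of an allylic imidate to an amide (the Overman type).

The starting material, `[CH2:3]=[CH:9][C@H:7]([O:5][C:1](=[NH:8])C(Cl)(Cl)Cl)c1ccc(C#N)cc1`, is built around C7, a carbon drawn with a defined configuration. It carries one hydrogen, a benzene ring, a vinyl group made of C9 and C3, and the oxygen O5. C3 is the methylene end of that vinyl group. The benzene ring bears a cyano group para to C7. O5 links C7 to C1, the carbon at the heart of the imidate. C1 carries a trichloromethyl group and is double-bonded to N8, and N8 has one hydrogen.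

Read along the reacting atoms, the reactant is a chain: N8, C1, O5, C7, C9, C3. The bond to be made joins the two ends of that chain, and the bond to be broken is the one in its middle.

The product, `N#Cc1ccc(/[CH:7]=[CH:9]\[CH2:3][NH:8][C:1](=[O:5])C(Cl)(Cl)Cl)cc1`, is an open-chain amide. C1 is now a carbonyl carbon, with O5 as its oxygen and with the trichloromethyl group and N8 as its other two partners. N8 links C1 to C3, and C3 is a methylene carbon between N8 and C9. C7 is an alkene carbon bearing the benzene ring, and its double bond to C9 is drawn cis, with the benzene ring and C3 on the same side.

On the imidate side, C1-O5 rises to a double bond and N8-C1 drops to a single bond. On the allyl side, C7-C9 rises to a double bond and C9-C3 drops to a single bond.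

The comparison is of electronic energies in the gas phase; a reaction energy is the difference between the reactant and the product, each at its lowest located minimum; the geometries come from B3LYP-D3(BJ)/def2-SVP and stay the same at both levels. The reaction energy of this step is -25.0 kcal/mol at B3LYP-D3(BJ)/def2-SVP, -19.3 kcal/mol at ωB97M-V/def2-TZVP; that is a shift of +5.7 kcal/mol. Over 279 counted steps of this class, the median shift is +2.6 kcal/mol, with eight of ten between +0.6 kcal/mol and +4.7 kcal/mol; this step is among those counted and lies over that span. For a further step in this class, its reaction energy at B3LYP-D3(BJ)/def2-SVP plus 2.6 kcal/mol stands for the one at ωB97M-V/def2-TZVP; 2.1 kcal/mol is the margin, as far as that span reaches from the median; it is the shift's spread that the margin measures: how near either level comes to the true value is another matter. For this step the rule yields -25.0 kcal/mol plus 2.6 kcal/mol, that is -22.4 kcal/mol; at ωB97M-V/def2-TZVP the calculation gives -19.3 kcal/mol, 3.1 kcal/mol away, outside the margin.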